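`FC(F)[C:5]#[N+:6][S-:9].C[C:8](C)=[CH:1]CC#N>>C[C:8]1(C)[C:5](C(F)F)=[N:6][S:9][C@H:1]1CC#N` and `FC(F)[C:5]#[N+:6][S-:9].C[C:8](C)=[CH:1]C1CC1>>C[C:8]1(C)[C:5](C(F)F)=[N:6][S:9][C@@H:1]1C1CC1`.

The two reactions shown share their class: either one, taken from left to right as drawn, is a 1,3-dipolar cycloaddition of a nitrile sulfide to an alkene.

The left-hand side of the cyanomethyl member and of the cyclopropyl member holds the same nitrile sulfide: the chain C5, N6, S9 with a difluoromethyl group on C5, a triple bond between C5 and N6, a positive formal charge on N6 and a negative one on S9. Its partner in each case is an alkene with two methyl groups on C8 and a double bond from C8 to C1. The right-hand side of each is one neutral molecule holding a five-membered ring. Reading round that ring gives C8, C5, N6, S9 and C1. Two bonds form, the same in both: C5-C8 and S9-C1. C5-N6 drops to a double bond, C8-C1 drops to a single bond, and the formal charges on N6 and S9 are gone. No pair of bonded atoms is parted. The one group that is changed stands on C1, an atom whose bonds change, on the left-hand side as on the right. In the cyanomethyl member it is a methylene carbon carrying a cyano group; in the cyclopropyl member it is a three-membered carbon ring joined through one of its ring carbons.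

In the solvent model no structure is relaxed again: reactants and products stand as optimised in the gas phase; both reaction energies are defined alike: the difference between the separate, relaxed molecules of the two sides, with the left-hand side subtracted; reaction energies are ranked with their signs, the more negative being the lower, and not ranked at 1.0 kcal/mol or less apart; the four reaction energies are electronic energies, computed at B3LYP-D3(BJ)/def2-SVP.

In the gas phase the cyanomethyl member shows a reaction energy of -51.7 kcal/mol, the cyclopropyl member one of -52.2 kcal/mol; with a difference of 0.5 kcal/mol no lower member is named.

In a conductor-like polarizable continuum model of acetonitrile, -49.9 kcal/mol is computed as the reaction energy of the cyanomethyl member, -51.1 kcal/mol as that of the cyclopropyl member: a difference of 1.2 kcal/mol, and the cyclopropyl member lies lower.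

On paper, the cyclopropyl member's reaction forwards and the cyanomethyl member's backwards add up to an exchange, whose energy is the cyclopropyl member's reaction energy less the cyanomethyl member's.

Between the gas phase and the conductor-like model of acetonitrile the shifts in reaction energy are +1.8 kcal/mol for the cyanomethyl member, +1.1 kcal/mol for the cyclopropyl member; with its sign, the difference is -0.5 kcal/mol before and -1.2 kcal/mol after the change, 0.7 kcal/mol apart.

In this class, where 1,131 pairs of 621 reactions are counted, by size, reaction energies shift by 2.7 kcal/mol in the median and differences change by 0.8 kcal/mol; eight in ten differences change by no more than 1.6 kcal/mol; 879 pairs can be ranked in the gas phase, and in the conductor-like model of acetonitrile the ranking is unchanged in 811, reversed in 2 and lost, as too close, in 66; the pairs counted for the class include this pair.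

For one more pair from the class, take the difference in the conductor-like model of acetonitrile to be its value in the gas phase: within 1.6 kcal/mol of that value eight times out of ten; the ranking is kept in 811 of 879 ranked pairs; a difference changes by 0.8 kcal/mol in the median, a reaction energy on its own shifts by 2.7 kcal/mol: at least twice as much; whether the continuum model is right in itself, these counts do not say.

Held against that rule, this pair's difference changes by 0.7 kcal/mol, within the rule's 1.6 kcal/mol; the call is too close in the gas phase; in the conductor-like model of acetonitrile the lower reaction energy belongs to the cyclopropyl member.

How often such an estimate holds was counted on some computed cases of the class; for further cases it may hold less often.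

The gas-phase reaction energies are better taken from ωB97M-V/def2-TZVP, which on the same geometries gives -59.6 kcal/mol for the cyanomethyl member and -60.6 kcal/mol for the cyclopropyl member.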